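I start with the drawing, `N[C:8](O[N:5]=[C:7](N)N)=[O:4]`. C8 is a carbonyl carbon. It carries an amino group, the double bond to O4, and a single bond to an unlabelled oxygen. That oxygen is bonded to N5. N5 is double-bonded to C7, and C7 carries two amino groups. So two double bonds sit in one chain, linked through the oxygen between C8 and N5.

Now the product, `N[C:8]12O[N:5]1[C:7](N)(N)[O:4]2`. I compare atom by atom. C8-N5 forms. C7-O4 forms. C8-O4 drops to a single bond. C7-N5 drops to a single bond. No bond of the chain is cut. In the product C8, the linking oxygen and N5 make a three-membered ring. C8, N5, C7 and O4 make a four-membered ring, and the two rings share the edge between C8 and N5. C7 keeps both amino groups, C8 keeps its one.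

At the saddle point the reacting atoms C8, N5, C7 and O4 form a ring of four atoms. I commit to that picture of the step and move on.

Now I need an energy, and a convention comes with it: barriers are counted from the minimum at the reactant end of the path; unless something else is named they are given in electronic energy, in the gas phase, at B3LYP-D3(BJ)/def2-SVP. The saddle point and the minima on both sides were optimised at that level, and each further level is a single point on those geometries.

How high is the climb at the geometry's own level? The calculation finds a 58.6 kcal/mol barrier in electronic energy above the minimum at the reactant end of the path at B3LYP-D3(BJ)/def2-SVP in the gas phase. Where does the product end lie? Here comes a reaction energy of 55.6 kcal/mol in electronic energy between the minima at the two ends of the path at B3LYP-D3(BJ)/def2-SVP in the gas phase.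

What remains open? How much does the barrier move when the level changes? Does the reaction energy move along with it?

I take the levels one after another. I begin with the same name without the dispersion term. It yields a 59.0 kcal/mol barrier in electronic energy above the minimum at the reactant end of the path at B3LYP/def2-SVP//B3LYP-D3(BJ)/def2-SVP in the gas phase. As for the shift, set against B3LYP-D3(BJ)/def2-SVP, B3LYP/def2-SVP//B3LYP-D3(BJ)/def2-SVP moves the barrier, counted from the minimum at the reactant end of the path, by 0.4 kcal/mol, which counts as about the same, both in electronic energy in the gas phase. Between the ends of the path there is a reaction energy of 55.9 kcal/mol in electronic energy between the minima at the two ends of the path at B3LYP/def2-SVP//B3LYP-D3(BJ)/def2-SVP in the gas phase.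

Next level. I find a 55.6 kcal/mol barrier in electronic energy above the minimum at the reactant end of the path at M06-2X/def2-TZVP//B3LYP-D3(BJ)/def2-SVP in the gas phase. In terms of the shift, set against B3LYP-D3(BJ)/def2-SVP, M06-2X/def2-TZVP//B3LYP-D3(BJ)/def2-SVP lowers the barrier, counted from the minimum at the reactant end of the path, by 3.0 kcal/mol, both in electronic energy in the gas phase. With it goes a reaction energy of 49.8 kcal/mol in electronic energy between the minima at the two ends of the path at M06-2X/def2-TZVP//B3LYP-D3(BJ)/def2-SVP in the gas phase.

One level is left. The single points there give a 54.1 kcal/mol barrier in electronic energy above the minimum at the reactant end of the path at ωB97M-V/def2-TZVP//B3LYP-D3(BJ)/def2-SVP in the gas phase. For the two ends I note a reaction energy of 48.5 kcal/mol in electronic energy between the minima at the two ends of the path at ωB97M-V/def2-TZVP//B3LYP-D3(BJ)/def2-SVP in the gas phase. And the shift: set against B3LYP-D3(BJ)/def2-SVP, ωB97M-V/def2-TZVP//B3LYP-D3(BJ)/def2-SVP lowers the barrier, counted from the minimum at the reactant end of the path, by 4.6 kcal/mol, both in electronic energy in the gas phase.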